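Let us look at this case through the forecaster's eyes. What could the forecaster see? Only the drawn structures, the list of bonds that change, and the question asked. What was hidden? Every number of the calculation.

You can read the same drawings. The reactant is `[H]/N=[C:9](\C(C)=O)[NH:2][C-:5]=[NH2+:7]` and the product is `[H]/N=[C:9](C(C)=O)/[C:5](=[N:2]/[H])[NH2:7]`. In the reactant C9 is bonded to N2, and N2 is bonded to C5, which is drawn with a negative formal charge next to the positively charged N7. In the product C9 is bonded to C5. Between the two drawings C9-C5 forms and C9-N2 breaks. The three atoms C9, N2 and C5 make up a ring of three atoms at the transition state.

How did the reasoning go from there? The forecaster reasoned that C5 is a carbene centre stabilised by both neighbouring nitrogens, so that it would be reluctant to take up a migrating group. The forecaster judged that the carbon-nitrogen bond to be given up is a strong conjugated one. Against that, the forecaster argued that C9 could take up electron density from C5 while its bond to N2 was only partly loosened. The forecaster thought that this bridging should bring the barrier down compared with a saturated alkyl migrant. From these opposing points it guessed its barrier.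

What about the geometry? The forecaster expected the new bond to be long at the saddle point. The old bond was expected to be stretched and yet intact. The forecaster held that making and breaking would be comparably advanced, and it reasoned that the transition state should therefore be central despite a product lying below the reactant.

Now to what the calculation gives, geometry ahead of energy. The saddle point has C9-C5 at 1.67 Å and C9-N2 at 1.64 Å at the transition state. A word on terms: by bond order is meant the Wiberg bond order in the IAO basis, by charge the IAO charge, at B3LYP-D3(BJ)/def2-SVP on the data set's geometries. The calculation gives a bond order of 0.64 for C9-C5 at the transition state and a bond order of 0.63 for C9-N2. On how far each has come: C9-C5 has made 68% of its change in bond order, and C9-N2 has made 42% of its change in bond order. Making is thus further along than breaking, whereas the forecaster had expected the two to be comparably advanced. On the pair as a whole: the two forming and breaking bonds have made 55% of their change in bond order on average.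

How high is the climb? You need the convention before the number: the level is B3LYP-D3/TZVP in the gas phase and the energies are given in electronic energy, unless something else is named; a barrier is counted from the reactant as the data set optimised it on its own. The energies are the RGD1 data set's own, at B3LYP-D3/TZVP; the set assigned the saddle point to this reaction with a trained classifier and reports no path followed from it at a DFT level; bond orders and charges are ours, at B3LYP-D3(BJ)/def2-SVP on the data set's geometries. The calculation gives a barrier of 53.0 kcal/mol in electronic energy at B3LYP-D3/TZVP in the gas phase (above the reactant as the data set optimised it on its own). Between the two sides it gives a reaction energy of -15.5 kcal/mol in electronic energy at B3LYP-D3/TZVP in the gas phase (between the molecules of the two sides, each as the data set optimised it on its own). For the way back it gives a reverse barrier of 68.5 kcal/mol in electronic energy at B3LYP-D3/TZVP in the gas phase (above the product as the data set optimised it on its own).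

Now the verdicts, item by item. On the barrier: the blind forecast of 36.0 kcal/mol for the barrier in electronic energy at B3LYP-D3/TZVP in the gas phase (above the reactant as the data set optimised it on its own) came out 17.0 kcal/mol too low. On the forming bond: the blind forecast of 1.90 Å for C9-C5 at the transition state came out 0.23 Å too long. On the breaking bond: the forecast of 1.60 Å for C9-N2 came out 0.04 Å too short, which counts as a hit. On the position of the saddle point: the blind forecast that the transition state would be central holds: this is a central transition state.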